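How high is the barrier of this step, and how much does that number depend on the level of theory?

Two bonds have to be made in `C[C:7]#[N+:6][O-:2].C[N:8]=[C:9]=O>>C[c:7]1[n:6][o:2][n:8](C)[c:9]1=O`: C7-C9 and O2-N8. Look at the atoms they join. C7 carries a methyl group and a triple bond to N6, while O2 is bonded to N6 and carries the formal negative charge. In the other partner, C9 is doubly bonded to N8 and to an oxygen atom, and N8 bears a methyl group. Nothing has to come apart outright: C7, N6 and O2 remain a connected chain, and so do N8 and C9, with C9 keeping its oxygen. The drawn product closes these five atoms into one ring, in the sequence C7, N6, O2, N8, C9, and the formal charges of the left side are gone from the drawing.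

The step drawn here, read from left to right, is a 1,3-dipolar cycloaddition of a nitrile oxide to an isocyanate. This way round at the carbon-nitrogen double bond is computed here as a rival to the others; whether partners of these two kinds take it in an experiment is not said here.

The saddle point was located at B3LYP-D3(BJ)/def2-SVP, as were the minima on both sides. At the saddle point the reacting atoms form a ring of five atoms. Every other level in this answer is a single point on those geometries. Two questions are open. How high is the barrier at each level? And how far does each single-point barrier stand from the one at the geometry's own level?

What follows is electronic energy at B3LYP-D3(BJ)/def2-SVP in the gas phase wherever nothing else is named, with each barrier counted from the separated molecules. For the saddle point as optimised, the calculation arrives at a barrier in electronic energy above the separated molecules at B3LYP-D3(BJ)/def2-SVP in the gas phase that comes to 31.4 kcal/mol. One single point on those structures yields a barrier in electronic energy above the separated molecules at B3LYP/def2-SVP//B3LYP-D3(BJ)/def2-SVP in the gas phase that comes to 36.3 kcal/mol. The other single point brings a barrier in electronic energy above the separated molecules at M06-2X/def2-TZVP//B3LYP-D3(BJ)/def2-SVP in the gas phase that comes to 43.3 kcal/mol.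

What about the two ends of the step, the separated molecules on the left and the product on the right? The geometry's own level gives a -10.4 kcal/mol reaction energy in electronic energy between the separate, relaxed molecules of the two sides at B3LYP-D3(BJ)/def2-SVP in the gas phase. The first single point gives a -5.5 kcal/mol reaction energy in electronic energy between the separate, relaxed molecules of the two sides at B3LYP/def2-SVP//B3LYP-D3(BJ)/def2-SVP in the gas phase. The second gives a -9.6 kcal/mol reaction energy in electronic energy between the separate, relaxed molecules of the two sides at M06-2X/def2-TZVP//B3LYP-D3(BJ)/def2-SVP in the gas phase.

Now back to the barrier, and to the distance between the levels. Going from B3LYP-D3(BJ)/def2-SVP to B3LYP/def2-SVP//B3LYP-D3(BJ)/def2-SVP, in electronic energy in the gas phase, raises the barrier, counted from the separated molecules, by 4.9 kcal/mol. Taking the other single point in the same way, going from B3LYP-D3(BJ)/def2-SVP to M06-2X/def2-TZVP//B3LYP-D3(BJ)/def2-SVP, in electronic energy in the gas phase, raises the barrier, counted from the separated molecules, by 11.9 kcal/mol.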